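The forecaster could see the two structures and the bonds that change; it could see no energy and no length. What can be read from the drawing alone?

`c1c(cc(OC)c[n:7]1)SCC(=O)O[C@H]1[C@@]2([C@@H](CC[C@]3(CCC(=O)[C@@H]23)[C@@H](C)[C@@H]([C@@](C)(C1)C=C)O)C)C.c1cc(F)ccc1[CH2:2][Br:4]>>C1[C@@]23CC[C@H]([C@](C)([C@@H]3C(C1)=O)[C@@H](C[C@@](C=C)([C@H]([C@@H]2C)O)C)OC(=O)CSc1cc(c[n+:7]([CH2:2]c2ccc(cc2)F)c1)OC)C.[Br-:4]`

The drawing shows a substitution of halide by the ring nitrogen of a pyridine-type heteroarene.

In the substrate, N7 sits in a six-membered ring that bears a methoxy group and a sulfur link to an ester. In the fluorobenzyl bromide, C2 carries Br4 and a fluorinated benzene ring. N7-C2 forms and C2-Br4 breaks. In the product, N7 bears a positive charge and Br4 is a bromide anion.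

Three things have to be known: the height of the barrier and the lengths of the two bonds at the transition state. The forecaster reasoned that two neutral partners become a cation and an anion here. It argued that only the attraction within that pair would stabilise the separated charge. The forecaster expected this cost to weigh against the good leaving group. It expected the ring at C2 to lower the barrier. The forecaster judged the effect of the methoxy group and the thioether on N7 to be mild, since it took both as meta to N7. It thought the large framework should not hinder attack. The forecaster argued that bromide would have to depart substantially, with C2-Br4 stretched beyond its normal length. It pictured N7-C2 as a developed bond that would be longer than in the product.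

How high, then, is the barrier?

The coordinates and energies stem from a neural network potential, OrbMol v2. For the energies, the zero is the two partners' complex, in gas-phase electronic energy, where nothing else is named. The computation finds a 32.0 kcal/mol barrier. The blind guess of 20.0 kcal/mol for the barrier was 12.0 kcal/mol too low. The path began from one initial conformer.

What about the bonds and the charge? GFN2-xTB yielded the Wiberg bond orders and the charges. Has charge moved between the partners? The substrate has given up charge at the saddle point, and the fluorobenzyl bromide has taken up charge at the transition state.

Take the leaving bromide. The saddle point carries a C2-Br4 bond order of 0.45 at the transition state. And the distances? The structures give C2-Br4 at 1.96 Å at the path's start and C2-Br4 at 2.58 Å at the transition state. The guess of 2.55 Å for C2-Br4 lay 0.03 Å too short.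

Now the bond that forms. The saddle point holds an N7-C2 bond order of 0.36. The distances complete the picture, with N7-C2 of length 1.49 Å at the path's end and N7-C2 at 1.93 Å at the saddle. The guess of 2.05 Å for N7-C2 lay 0.12 Å too long. The potential was fitted to ωB97M-V in def2-TZVPD.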